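`COC(OC)[CH2:1][C:8]Cl`

H1-C8 has to form and H1-C1 has to break. The same hydrogen, H1, stands in both, so this is one atom changing its carbon neighbour. C1-C8 is drawn single on the left and double on the right, so C1-C8 rises to a double bond in the same step. The reaction as drawn:

`COC(OC)[CH2:1][C:8]Cl>>COC(OC)/[CH:1]=[CH:8]/Cl`

The step drawn here, read from left to right, is a 1,2-shift of hydrogen in a singlet carbene.

Reading the left side atom by atom, for later me. C1 carries two hydrogens, H1 and one unlabelled, and is joined to C8 and to the central carbon of the dimethoxymethyl group. C8 is joined to C1 and to chlorine and carries no hydrogen at all. With two neighbours, C8 is the carbene centre. On the right, C1 keeps its unnamed hydrogen and its dimethoxymethyl group, and C8 holds chlorine and the former H1. Each of the two carbons therefore ends up with three neighbours. A quick hydrogen count as a check: C1 has two on the left and one on the right, while C8 has none on the left and one on the right. Nothing enters or leaves, so the two sides are isomers. The two methoxy groups and the carbon they share stay outside the drawn changes, as no bond of theirs is made or lost.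

Conventions, to keep straight: unless something else is named, an energy here is an electronic energy at B3LYP-D3(BJ)/def2-SVP in the gas phase, and a barrier is counted from the minimum at the reactant end of the path. Also, bond orders are Wiberg bond orders in the IAO basis and charges are IAO charges.

Now the open questions, taken one at a time. Where does the transition state lie? The transition state comes at 52% of the stretch of the path in which the bonds change. How high is the climb to it? The climb comes out as a barrier in electronic energy above the minimum at the reactant end of the path at B3LYP-D3(BJ)/def2-SVP in the gas phase that comes to 12.5 kcal/mol. Beside it stands a barrier in electronic energy above the minimum at the reactant end of the path at ωB97M-V/def2-TZVP//B3LYP-D3(BJ)/def2-SVP in the gas phase that comes to 11.7 kcal/mol. How far have H1-C8 and H1-C1 changed by then? The two forming and breaking bonds have made 46% of their change in bond order at the transition state, on average: by that measure (under 40% early, over 60% late) it is central; where it lies on the way, in per cent of the stretch, is another measure.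

Now along the path, with the eye on H1 between C1 and C8. At 52% of the stretch of the path in which the bonds change the electronic energy at B3LYP-D3(BJ)/def2-SVP in the gas phase is 12.5 kcal/mol above the minimum at the reactant end of the path, with H1-C8 at 1.33 Å (bond order 0.44), H1-C1 at 1.30 Å (0.46). Keep watching H1, with C1 on one side of it and C8 on the other. At 96% of that stretch the energy is -14.6 kcal/mol, with H1-C8 at 1.14 Å (bond order 0.87), H1-C1 at 1.72 Å (0.05). The point at 96% of that stretch is not the path's end: its energy stands 47.3 kcal/mol above the minimum at the product end of the path. The calculation gives a reaction energy in electronic energy between the minima at the two ends of the path at B3LYP-D3(BJ)/def2-SVP in the gas phase that comes to -61.9 kcal/mol.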